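Question: what does "the barrier" of this step mean, given that one saddle point can be quoted as several different numbers?

In `Clc1ccc([CH:3]=[N+:8]=[N-:2])cc1`, C3 carries a hydrogen and a phenyl ring with chlorine para to C3, and N8 and N2 complete the diazo group on it. In `NC(=O)[CH:5]=[CH2:4]`, C5 carries a hydrogen and the primary amide group, and C4 is the methylene end of the double bond C5-C4. The product as drawn is `NC(=O)[C@H:5]1[C@H:3](c2ccc(Cl)cc2)[N:8]=[N:2][CH2:4]1`, a five-membered ring of C3, N8, N2, C4 and C5, with the amide group on C5 and the chlorophenyl ring on C3. Two bonds form, C3-C5 and N2-C4. C3-N8 drops to a single bond, and so does C5-C4.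

As drawn, from left to right, this step is a 1,3-dipolar cycloaddition of a diazo compound to an alkene.

Three things are open. How high is the saddle point above the starting molecules? How far does that figure move from one kind of energy to the next? And how far does it move from one level of theory to another on the same geometries?

Barriers are counted from the separated molecules; unless something else is named they are given in electronic energy, in the gas phase, at ωB97M-V/def2-TZVP//B3LYP-D3(BJ)/def2-SVP. The starting figure for this step is an 11.0 kcal/mol barrier in electronic energy above the separated molecules at ωB97M-V/def2-TZVP//B3LYP-D3(BJ)/def2-SVP in the gas phase.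

Now the kinds of energy. Zero-point energy is the vibrational energy that a molecule keeps even in its lowest vibrational state. The step then shows a 12.7 kcal/mol barrier in electronic energy with zero-point energy above the separated molecules at ωB97M-V/def2-TZVP//B3LYP-D3(BJ)/def2-SVP in the gas phase. Enthalpy is next, with an 11.9 kcal/mol barrier in enthalpy above the separated molecules at ωB97M-V/def2-TZVP//B3LYP-D3(BJ)/def2-SVP in the gas phase. Then comes free energy, with a 25.7 kcal/mol barrier in free energy (harmonic, 1 atm) above the separated molecules at ωB97M-V/def2-TZVP//B3LYP-D3(BJ)/def2-SVP in the gas phase. The treatment of the low modes is the next thing to vary, and it gives a 26.7 kcal/mol barrier in free energy (low modes after Grimme, 1 atm) above the separated molecules at ωB97M-V/def2-TZVP//B3LYP-D3(BJ)/def2-SVP in the gas phase. The change of standard state gives a 23.8 kcal/mol barrier in free energy (harmonic, 1 M) above the separated molecules at ωB97M-V/def2-TZVP//B3LYP-D3(BJ)/def2-SVP in the gas phase and a 24.8 kcal/mol barrier in free energy (low modes after Grimme, 1 M) above the separated molecules at ωB97M-V/def2-TZVP//B3LYP-D3(BJ)/def2-SVP in the gas phase. As a shift, going from electronic energy to free energy (harmonic, 1 M) at B3LYP-D3(BJ)/def2-SVP in the gas phase raises the barrier, counted from the separated molecules, by 12.8 kcal/mol.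

Now the level of theory, with the geometries held. On the geometries optimised at B3LYP-D3(BJ)/def2-SVP, the saddle point's and those of the minima on both sides, the barrier in electronic energy above the separated molecules in the gas phase comes to 7.2 kcal/mol at B3LYP-D3(BJ)/def2-SVP, 8.2 kcal/mol at PBE0-D3(BJ)/def2-TZVP, 11.0 kcal/mol at ωB97X-D/6-311+G(d,p) and 11.0 kcal/mol at ωB97M-V/def2-TZVP. Against the geometry's own level, in electronic energy in the gas phase, the change from B3LYP-D3(BJ)/def2-SVP to PBE0-D3(BJ)/def2-TZVP//B3LYP-D3(BJ)/def2-SVP moves the barrier, counted from the separated molecules, by 1.0 kcal/mol, which counts as about the same. Likewise, in electronic energy in the gas phase, the change from B3LYP-D3(BJ)/def2-SVP to ωB97X-D/6-311+G(d,p)//B3LYP-D3(BJ)/def2-SVP raises the barrier, counted from the separated molecules, by 3.8 kcal/mol.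

Where does the step lead? The path ends with a -21.5 kcal/mol reaction energy in electronic energy between the minima at the two ends of the path at B3LYP-D3(BJ)/def2-SVP in the gas phase. The same path ends with a -30.1 kcal/mol reaction energy in electronic energy between the minima at the two ends of the path at ωB97M-V/def2-TZVP//B3LYP-D3(BJ)/def2-SVP in the gas phase.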